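I start at the reactant end, with the two molecules as drawn and every bond in place. The reaction is `O=CC[N:5]1CCCC1.C[CH:1](C)[Br:7]>>C[CH:1](C)[N+:5]1(CC=O)CCCC1.[Br-:7]`. As drawn, from left to right, this step is a Menshutkin reaction (an amine with an alkyl halide).

I take the amine on its own. It is `O=CC[N:5]1CCCC1`. N5 sits in a five-membered ring with four carbons. Its third carbon neighbour is a methylene group outside the ring, and that methylene carries the aldehyde group. So N5 has three carbon neighbours and no formal charge. Now the other molecule, `C[CH:1](C)[Br:7]`. C1 carries two methyl groups, one hydrogen and Br7.

Next I read the right side of the arrow. In `C[CH:1](C)[N+:5]1(CC=O)CCCC1`, N5 has four carbon neighbours and a formal positive charge, and C1 is the new neighbour. The ring is intact, and so is the aldehyde group. Br7 stands alone as `[Br-:7]`, with a formal negative charge. I write the change down. N5-C1 forms. C1-Br7 breaks. C1 is the atom shared by both bonds. Every other bond stays as drawn.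

I fix two conventions, then I follow the path. For the bonds, by bond order is meant the Wiberg bond order in the IAO basis. For the energies, unless the sentence names something else, read every energy as electronic energy at B3LYP-D3(BJ)/ma-def2-SVP (with p functions on hydrogen) in a conductor-like polarizable continuum model of acetonitrile and every barrier as measured from the complex of the two partners; the geometries were optimised in that medium too.

Now I look at N5, C1 and Br7. In the calculation, the point at 2% of the stretch of the path in which the bonds change has an electronic energy at B3LYP-D3(BJ)/ma-def2-SVP (with p functions on hydrogen) in a conductor-like polarizable continuum model of acetonitrile of 5.1 kcal/mol above the complex of the two partners, with 2.90 Å for N5-C1 (bond order 0.03), 2.21 Å for C1-Br7 (0.79).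

Where does the transition state lie? The transition state lies at 41% of the stretch of the path in which the bonds change.

How high is the barrier? The calculation gives a barrier of 11.9 kcal/mol at B3LYP-D3(BJ)/ma-def2-SVP (with p functions on hydrogen) in a conductor-like polarizable continuum model of acetonitrile, in electronic energy, above the complex of the two partners. A second level of theory gives a barrier of 16.8 kcal/mol at ωB97M-V/def2-TZVP//B3LYP-D3(BJ)/ma-def2-SVP (with p functions on hydrogen) in a conductor-like polarizable continuum model of acetonitrile, in electronic energy, above the complex of the two partners.

How far have the two bonds come at that saddle point? Early or late is judged here by the bond orders: on average the two forming and breaking bonds have come 40% of their way at the transition state (early under 40%, late over 60%), which makes it central; the place on the way, in per cent of the stretch, is a second measure.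

Which of the two bonds is further along there? At the transition state, C1-Br7 is further along than N5-C1.

Do N5-C1 and C1-Br7 change together along the whole path, or one after the other? Along the path C1-Br7 changes before N5-C1. I pin that down bond by bond. C1-Br7 is half changed at 35% of the stretch of the path in which the bonds change, and N5-C1 is half changed at 63% of that stretch. I note the overall form as well. Along the path the bonds change in one stage.

Now I return to N5, C1 and Br7. Next along the path, the point at 76% of the stretch of the path in which the bonds change has an electronic energy at B3LYP-D3(BJ)/ma-def2-SVP (with p functions on hydrogen) in a conductor-like polarizable continuum model of acetonitrile of 3.0 kcal/mol above the complex of the two partners, with 2.03 Å for N5-C1 (bond order 0.60), 2.99 Å for C1-Br7 (0.07). The point at 76% of that stretch is not the path's end: its energy stands 23.7 kcal/mol above the minimum at the product end of the path. The computed step has a reaction energy of -20.7 kcal/mol at B3LYP-D3(BJ)/ma-def2-SVP (with p functions on hydrogen) in a conductor-like polarizable continuum model of acetonitrile, in electronic energy, between the minima at the two ends of the path.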